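In `C[CH:7](C)[S:8][S@@:1](Cc1ccccc1)=[O:3]>>C[C:7](C)=[S:8].c1ccc(C[S:1][OH:3])cc1` the bonds to make and break are H7-O3, H7-C7 and S8-S1. As drawn, from left to right, this step is a syn elimination of a thiosulfinate over five centres, giving a thiocarbonyl compound and a sulfenic acid. The reactant is one molecule, `C[CH:7](C)[S:8][S@:1](=[O:3])Cc1ccccc1`. C7 carries two methyl groups, the hydrogen H7 and the sulfur S8: an isopropyl group on S8. S8 is joined to C7 and to a second sulfur, S1. S1 carries a benzyl group and the oxygen O3, drawn with a double bond, and S1 is a stereocentre as drawn. H7 passes from C7 to O3: H7-C7 breaks and H7-O3 forms. S8-S1 breaks, and the one molecule becomes two. At the saddle point the reacting atoms C7, S8, S1, O3 and H7 form a ring of five atoms. In the thiocarbonyl compound `C[C:7](C)=[S:8]`, C7-S8 rises to a double bond, and C7 no longer bears H7. In the sulfenic acid `[OH:3][S:1]Cc1ccccc1`, S1-O3 drops to a single bond, and O3 now bears the former H7 while S1 bears O3 and the benzyl group. Harmonic frequencies, geometries and energies all come from B3LYP-D3(BJ)/def2-SVP, gas phase; both barriers are heights above the reactant at its lowest located minimum; throughout this class one molecule passes through the saddle point. At absolute zero the vibrations still hold energy, the zero-point energy; its change up to the saddle point corrects the electronic barrier. This step's barrier is 18.0 kcal/mol in electronic energy and 14.2 kcal/mol with zero-point energy: a correction of -3.8 kcal/mol. 96 of this class's steps give a median correction of -3.5 kcal/mol; their middle four fifths span -3.9 kcal/mol to -3.3 kcal/mol; the step told here lies inside that range. An estimate for a further step of the class: its electronic barrier with 3.5 kcal/mol taken off, give or take 0.4 kcal/mol; at least four counted steps in five bear that out. Here: 14.5 kcal/mol with the median correction, 14.2 kcal/mol by the calculation: 0.3 kcal/mol apart, inside the margin. A basis as small as def2-SVP describes oxidised sulfur poorly. This step's electronic barrier is better taken from ωB97M-V/def2-TZVP, which on the same geometries gives 29.9 kcal/mol.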